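I begin with the drawing: `C[SiH2:9][CH2:3]/[CH:1]=[CH:7]/c1ccc(C(F)(F)F)cc1>>C[SiH2:9][C@@H:7](c1ccc(C(F)(F)F)cc1)[CH:1]=[CH2:3]`. On the left, Si9 carries a methyl group and two hydrogens, and it is bonded to C3, a methylene carbon. C3 is bonded to C1, which carries one hydrogen and is double-bonded to C7. C7 carries one hydrogen and a benzene ring, and that ring has a trifluoromethyl group in the para position. On the right, Si9 sits on C7. C7 now bears four different groups: Si9, the ring, C1 and a hydrogen. C3 has become a terminal methylene carbon. Si9 has moved from one end of the three-carbon chain to the other.

I write down the bond changes. Si9-C7 forms. Si9-C3 breaks. C3-C1 rises to a double bond. C1-C7 drops to a single bond. As drawn, from left to right, this step is a 1,3-silyl shift of an allylsilane.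

That gives me my questions. How high is the saddle point between these two ends? From which point do I count it? What happens to the number on the same geometries at other levels? What does a continuum medium do to it? And where does the step end in energy?

I fix my convention before I quote anything: what follows is electronic energy at ωB97M-V/def2-TZVP on geometries from B3LYP-D3(BJ)/def2-SVP in the gas phase wherever nothing else is named, with each barrier counted from the reactant at its lowest located minimum. The calculation gives this step a 46.3 kcal/mol barrier in electronic energy above the reactant at its lowest located minimum at ωB97M-V/def2-TZVP//B3LYP-D3(BJ)/def2-SVP in the gas phase.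

Now the starting point. The reactant end of the path has a minimum of its own, and I take that as a separate zero. The step has a 45.7 kcal/mol barrier in electronic energy above the minimum at the reactant end of the path at ωB97M-V/def2-TZVP//B3LYP-D3(BJ)/def2-SVP in the gas phase.

Next I keep the structures and change the level. The barrier in electronic energy above the reactant at its lowest located minimum in the gas phase, always with the saddle point and the minima on both sides as optimised at B3LYP-D3(BJ)/def2-SVP, comes to 46.8 kcal/mol at B3LYP-D3(BJ)/def2-SVP, 45.6 kcal/mol at B3LYP-D3(BJ)/def2-TZVP, 45.4 kcal/mol at M06-2X/6-311+G(d,p) and 46.3 kcal/mol at ωB97M-V/def2-TZVP. I take the shifts one at a time. Set against B3LYP-D3(BJ)/def2-SVP, B3LYP-D3(BJ)/def2-TZVP//B3LYP-D3(BJ)/def2-SVP lowers the barrier, counted from the reactant at its lowest located minimum, by 1.2 kcal/mol, both in electronic energy in the gas phase. Next, set against B3LYP-D3(BJ)/def2-SVP, M06-2X/6-311+G(d,p)//B3LYP-D3(BJ)/def2-SVP lowers the barrier, counted from the reactant at its lowest located minimum, by 1.4 kcal/mol, both in electronic energy in the gas phase.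

Last comes the medium, with two continuum models for each of two solvents. I start with the first solvent: going from the gas phase to a conductor-like polarizable continuum model of acetonitrile at B3LYP-D3(BJ)/def2-SVP, in electronic energy, lowers the barrier, counted from the reactant at its lowest located minimum, by 1.4 kcal/mol. With its other model, going from the gas phase to the SMD (solvation model based on density) continuum model of acetonitrile at B3LYP-D3(BJ)/def2-SVP, in electronic energy, lowers the barrier, counted from the reactant at its lowest located minimum, by 1.1 kcal/mol. I turn to the second solvent: going from the gas phase to a conductor-like polarizable continuum model of toluene at B3LYP-D3(BJ)/def2-SVP, in electronic energy, moves the barrier, counted from the reactant at its lowest located minimum, by 0.7 kcal/mol, which counts as about the same. With its other model, going from the gas phase to the SMD (solvation model based on density) continuum model of toluene at B3LYP-D3(BJ)/def2-SVP, in electronic energy, moves the barrier, counted from the reactant at its lowest located minimum, by 0.0 kcal/mol, which counts as about the same.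

Where does the step lead? The path has a reaction energy in electronic energy between the minima at the two ends of the path at B3LYP-D3(BJ)/def2-SVP in the gas phase that comes to 5.7 kcal/mol. The step shows a reaction energy in electronic energy between the minima at the two ends of the path at ωB97M-V/def2-TZVP//B3LYP-D3(BJ)/def2-SVP in the gas phase that comes to 4.1 kcal/mol.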